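Start with what the drawing shows. The reactant `N[c:9]1[cH:3][nH][nH:7][c:5]1=[O:4]` is a five-membered ring holding two neighbouring nitrogens, each bearing a hydrogen. One of them, N7, is bonded to the carbonyl carbon C5, which carries O4. C5 is joined to C9, the carbon with the amino group, and C9 is joined to C3, a ring carbon with one hydrogen that is also bonded to the other ring nitrogen. In the product `N[C:9](=[C:5]=[O:4])[CH:3]1N[NH:7]1` the same atoms are arranged differently. C3 now sits in a three-membered ring with both nitrogens, and C5 is bonded only to C9 and O4, as the middle carbon of a ketene. With labels, the step is `N[c:9]1[cH:3][nH][nH:7][c:5]1=[O:4]>>N[C:9]([CH:3]1N[NH:7]1)=[C:5]=[O:4]`.

Two changes are needed in the skeleton. N7-C5 breaks, and N7-C3 forms. In the drawing C5-C9 rises to a double bond, and C3-C9 drops to a single bond. The nitrogen moves from one carbon to another across C9, so the reacting atoms N7, C5, C9 and C3 make up a ring of four atoms.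

What would one anticipate from the structures alone? The forecaster reasoned that the reactant gives up the delocalisation of its conjugated ring for a small ring with two nitrogen lone pairs close to each other and a cumulated ketene. It thought that the amino group on C9 and the nitrogen on C3 would offset this cost only slightly, so it expected a very high barrier. The forecaster judged the step to be strongly uphill, and it therefore expected a late transition state. It reasoned that the cleavage of N7-C5 should cost the most and should run ahead of the closure of N7-C3, since the nitrogen would have to swing out of the ring before it could close onto C3. The forecaster pictured one continuous stage through one transition state.

Now to the computed path, with two conventions to fix: the level is B3LYP-D3(BJ)/def2-SVP in the gas phase and the energies are given in electronic energy, unless something else is named; a barrier is counted from the minimum at the reactant end of the path. Also, by bond order is meant the Wiberg bond order in the IAO basis, by charge the IAO charge.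

The place to look at the outset is the bond between N7 and the carbonyl carbon, set against the gap from N7 to C3. In the calculation, at 25% of the stretch of the path in which the bonds change the electronic energy at B3LYP-D3(BJ)/def2-SVP in the gas phase is 34.4 kcal/mol above the minimum at the reactant end of the path, with N7-C3 at 2.25 Å (bond order 0.11), N7-C5 at 1.91 Å (0.66).

How do the two bonds share out the path? N7-C5 is half changed at 33% of the stretch of the path in which the bonds change, whereas N7-C3 is half changed at 77% of that stretch. On the sequence, the blind forecast that N7-C5 would change before N7-C3 along the path holds: along the path N7-C3 lags behind N7-C5. Regarding the shape of the path, the forecast that the path would run in one stage holds: along the path the bonds change in one stage.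

Where is the top? The calculation finds that the transition state comes at 78% of the stretch of the path in which the bonds change. The blind forecast that the transition state would be late holds: judged by how far the bond changes have come, the transition state is late.

The height comes next. The climb amounts to a 99.0 kcal/mol barrier in electronic energy above the minimum at the reactant end of the path at B3LYP-D3(BJ)/def2-SVP in the gas phase. A single-point energy on the same geometries yields a 96.9 kcal/mol barrier in electronic energy above the minimum at the reactant end of the path at ωB97M-V/def2-TZVP//B3LYP-D3(BJ)/def2-SVP in the gas phase. As for the size of the climb, the blind forecast of 68.0 kcal/mol for the barrier in electronic energy above the minimum at the reactant end of the path at B3LYP-D3(BJ)/def2-SVP in the gas phase lies 31.0 kcal/mol under the calculated value.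

Beyond the top, what remains to inspect is the new three-membered ring and the distance from N7 to the ketene carbon: at 97% of the stretch of the path in which the bonds change the electronic energy at B3LYP-D3(BJ)/def2-SVP in the gas phase is 77.2 kcal/mol above the minimum at the reactant end of the path, with N7-C3 at 1.62 Å (bond order 0.90), N7-C5 at 2.56 Å (0.04).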